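When the azide `N#CC[N:9]=[N+:5]=[N-:7]` meets the alkyne `CCCC[C:3]#[CH:6]`, which end of the azide bonds to which end of the alkyne?

Start with the atoms. In the azide, N9 carries the cyanomethyl group, N5 stands in the middle and N7 is the terminal nitrogen. In the alkyne, C3 is the substituted carbon, with the butyl chain on it, and C6 carries the hydrogen. Two new bonds form on each path, and each product holds a five-membered ring of three nitrogens and two carbons.

What, then, are the two ways? One path forms N9-C3 and N7-C6. This is the substituted carbon at substituted nitrogen path, `N#CC[N:9]=[N+:5]=[N-:7].CCCC[C:3]#[CH:6]>>CCCC[c:3]1[n:9](CC#N)[n:5][n:7][cH:6]1`, and its product `CCCC[c:3]1[cH:6][n:7][n:5][n:9]1CC#N` has the butyl chain and the cyanomethyl group on neighbouring ring atoms. The other path forms N9-C6 and N7-C3. This is the substituted carbon at terminal nitrogen path, `N#CC[N:9]=[N+:5]=[N-:7].CCCC[C:3]#[CH:6]>>CCCC[c:3]1[n:7][n:5][n:9](CC#N)[cH:6]1`, and in its product `CCCCc1cn(CC#N)nn1` the ring carbon with the hydrogen stands between the two groups.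

Each new bond can be followed by its length and its bond order at the transition state, and the bond orders are of Wiberg's kind, in the IAO basis, at B3LYP-D3(BJ)/def2-SVP. So three questions are open. How far have the new bonds come on each path? How high is each barrier? Can the two paths be told apart?

Take the substituted carbon at substituted nitrogen path. Its optimised structure has lengths of 2.30 Å for N9-C3 and 2.08 Å for N7-C6 at the transition state of the substituted carbon at substituted nitrogen path. How far have these two bonds come? N9-C3 has covered 18% of the way to its product bond order, and N7-C6 has covered 25% of the way to its product bond order.

Now the rival saddle point, with the partners joined the other way round. In the calculation it has lengths of 2.22 Å for N9-C6 and 2.17 Å for N7-C3 at the transition state of the substituted carbon at terminal nitrogen path. And the bond orders? N9-C6 has covered 21% of the way to its product bond order, and N7-C3 has covered 22% of the way to its product bond order.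

How high are the two barriers? Unless something else is named, barriers are counted from the separated molecules and given in electronic energy, in the gas phase, at ωB97M-V/def2-TZVP//B3LYP-D3(BJ)/def2-SVP. Both paths start from the same azide and the same alkyne. The barrier in electronic energy above the separated molecules at ωB97M-V/def2-TZVP//B3LYP-D3(BJ)/def2-SVP in the gas phase on the substituted carbon at terminal nitrogen path, 19.3 kcal/mol, and that on the substituted carbon at substituted nitrogen path, 18.6 kcal/mol, are about the same.

How wide is the gap, and can a winner be named? The barrier in electronic energy above the separated molecules at ωB97M-V/def2-TZVP//B3LYP-D3(BJ)/def2-SVP in the gas phase of the substituted carbon at substituted nitrogen path and that of the substituted carbon at terminal nitrogen path lie 0.7 kcal/mol apart, which counts as about the same. The substituted carbon at substituted nitrogen path and the substituted carbon at terminal nitrogen path lie too close to name a winner.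

What sets the two saddle points apart? Begin with the two new bonds inside each structure, one set against the other. N9-C3 at the transition state of the substituted carbon at substituted nitrogen path, 2.30 Å, is longer than N7-C6, 2.08 Å. N7-C3 at the transition state of the substituted carbon at terminal nitrogen path, 2.17 Å, is shorter than N9-C6, 2.22 Å, and N7-C3 and N9-C6 are about equally far along at the transition state of the substituted carbon at terminal nitrogen path.

Where do the saddle points stand along their paths? The transition state is early in both paths.

What of the two products, with their different placing of the groups on the ring? The reaction energy in electronic energy between the separate, relaxed molecules of the two sides at ωB97M-V/def2-TZVP//B3LYP-D3(BJ)/def2-SVP in the gas phase on the substituted carbon at terminal nitrogen path, -73.6 kcal/mol, and that on the substituted carbon at substituted nitrogen path, -74.2 kcal/mol, are about the same.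

One further pair of barriers remains, from the method that supplied the geometries. The barrier in electronic energy above the separated molecules at B3LYP-D3(BJ)/def2-SVP in the gas phase on the substituted carbon at terminal nitrogen path, 13.5 kcal/mol, is higher than that on the substituted carbon at substituted nitrogen path, 12.0 kcal/mol.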